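`Fc1ccccc1[C:3]#[N+:5][S-:1].CS[CH:7]=[CH2:8]>>CS[C@@H:7]1[C:3](c2ccccc2F)=[N:5][S:1][CH2:8]1`

`FC(F)[C:3]#[N+:5][S-:1].CS[CH:7]=[CH2:8]>>CS[C@@H:7]1[C:3](C(F)F)=[N:5][S:1][CH2:8]1`

Taken from left to right as drawn, the one reaction is a 1,3-dipolar cycloaddition of a nitrile sulfide to an alkene and so is the other.

Same in the 2-fluorophenyl member and the difluoromethyl member: the alkene, with the double bond C7-C8 and a methylsulfanyl group on C7, and the nitrile sulfide chain C3, N5, S1, drawn with a positive charge on N5 and a negative charge on S1. The left-hand side of each member is these two separate molecules. The right-hand side is one molecule, with a five-membered ring of one sulfur, one nitrogen and three carbons. Two bonds are new on the right in both members: C3-C7 forms and S1-C8 forms. No bonded pair of atoms on the left ends up unbonded. C7-C8 drops to a single bond. C3-N5 is drawn triple on the left and double on the right, and the formal charges on N5 and S1 are gone.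

The one group changed is the group on C3: a 2-fluorophenyl ring in the 2-fluorophenyl member, a difluoromethyl group in the difluoromethyl member. On both sides it is bonded straight to C3, so it sits on an atom whose bonds change. On the right, that atom is the ring carbon carrying the double bond to N5 and the new bond to C7. The fluorine of the 2-fluorophenyl ring stands on the ring carbon next to the one attached to C3; the two fluorines of the difluoromethyl group share the carbon attached to C3.

A reaction energy is, for both members, the difference between the separate, relaxed molecules of the two sides, left-hand side subtracted from right-hand side; only the medium changes; the reaction energies stay electronic and at B3LYP-D3(BJ)/def2-SVP; lower means further towards the negative; at 1.0 kcal/mol or less apart, two reaction energies are too close to call; the same structures, those optimised in the gas phase, are used in both media.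

In the gas phase the reaction energy of the 2-fluorophenyl member is -44.6 kcal/mol and that of the difluoromethyl member -50.6 kcal/mol, so that the difluoromethyl member lies 6.0 kcal/mol lower.

The 2-fluorophenyl member's reaction energy in a conductor-like polarizable continuum model of acetonitrile amounts to -42.1 kcal/mol, the difluoromethyl member's to -50.1 kcal/mol, so that the difluoromethyl member lies 8.0 kcal/mol lower.

Subtracting the 2-fluorophenyl member's reaction energy from the difluoromethyl member's gives the energy of a formal exchange: the difluoromethyl member's reaction forwards, the 2-fluorophenyl member's backwards.

Putting the conductor-like model of acetonitrile in place of the gas phase shifts the 2-fluorophenyl member's reaction energy by +2.5 kcal/mol and the difluoromethyl member's by +0.5 kcal/mol; the difference was -6.0 kcal/mol and becomes -8.0 kcal/mol: a change of 2.0 kcal/mol.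

The count for this class covers 1,131 pairs built from 621 reactions: 0.8 kcal/mol is the median size of a difference's change, 2.7 kcal/mol that of a reaction energy's shift; in eight pairs out of ten the change is 1.6 kcal/mol or less; ranking is possible in the gas phase for 879 pairs: in the conductor-like model of acetonitrile the ranking comes out the same in 811, opposite in 2, too close to call in 66; this pair is part of that count.

Given a further pair from this class, the difference in the conductor-like model of acetonitrile can be put equal to the one in the gas phase, a rule that is off by 1.6 kcal/mol or less eight times out of ten; in 811 of the 879 ranked pairs the lower member stays the same; for a single reaction energy the median shift is 2.7 kcal/mol, two times the difference's 0.8 kcal/mol or more; the counts compare one setting with the other and give no verdict on the continuum model.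

In this pair the difference changes by 2.0 kcal/mol, outside the rule's 1.6 kcal/mol; the ranking is the same both times: the difluoromethyl member lies lower in the gas phase and in the conductor-like model of acetonitrile.

How often such an estimate holds was counted on some computed cases of the class; for further cases it may hold less often.

With the geometries unchanged, a better level, ωB97M-V/def2-TZVP, gives gas-phase reaction energies of -51.3 kcal/mol for the 2-fluorophenyl member and -57.9 kcal/mol for the difluoromethyl member.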